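Two bonds to break in `CC(=O)O[C@H]1C(C)(C)[C@H:8]2[N:2]=[N:1][C@@H:6]1[CH:3]=[N:7]2>>CC(=O)O[C@H]1C(C)(C)[CH:8]=[N:7][CH:3]=[CH:6]1.[N:1]#[N:2]`: C6-N1 and N2-C8. Between atoms that start out unbonded, nothing has to be made; the making happens on links already there. C6-C3 rises to a double bond, C8-N7 rises to a double bond, and N1-N2 rises to a triple bond, while N7-C3 drops to a single bond. Reading the drawing again: the carbon with the ester group is bonded to C6, and the carbon with the two methyl groups is bonded to C8. Both stay in the six-membered ring of `CC(=O)O[C@@H]1C=CN=CC1(C)C`, and `N#N` leaves.

As drawn, from left to right, this step is a retro-Diels-Alder loss of dinitrogen from the bicyclic adduct of an azine and an alkene.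

The saddle point and the minima on both sides were optimised at B3LYP-D3(BJ)/def2-SVP in the gas phase; every other level here is a single point on those geometries. Open questions for my notes: how high does the saddle point stand above the bicycle? How much energy comes free between the separate molecules? What does each single point give, and how far is each from the geometry's own level?

The level is B3LYP-D3(BJ)/def2-SVP in the gas phase and the energies are given in electronic energy, unless something else is named; a barrier is counted from the reactant at its lowest located minimum. The calculation puts the climb out of the bicycle at a barrier of 6.6 kcal/mol in electronic energy above the reactant at its lowest located minimum at B3LYP-D3(BJ)/def2-SVP in the gas phase. A first single point on the same geometries yields a barrier of 6.1 kcal/mol in electronic energy above the reactant at its lowest located minimum at B3LYP/6-31G(d)//B3LYP-D3(BJ)/def2-SVP in the gas phase. The second single point returns a barrier of 8.7 kcal/mol in electronic energy above the reactant at its lowest located minimum at M06-2X/6-311+G(d,p)//B3LYP-D3(BJ)/def2-SVP in the gas phase. The third gives a barrier of 11.4 kcal/mol in electronic energy above the reactant at its lowest located minimum at ωB97X-D/def2-SVP//B3LYP-D3(BJ)/def2-SVP in the gas phase.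

Now the two sides of the step as separate molecules. The geometry's own level has a reaction energy of -31.2 kcal/mol in electronic energy between the separate, relaxed molecules of the two sides at B3LYP-D3(BJ)/def2-SVP in the gas phase. The first single point carries a reaction energy of -35.4 kcal/mol in electronic energy between the separate, relaxed molecules of the two sides at B3LYP/6-31G(d)//B3LYP-D3(BJ)/def2-SVP in the gas phase. The second comes with a reaction energy of -34.5 kcal/mol in electronic energy between the separate, relaxed molecules of the two sides at M06-2X/6-311+G(d,p)//B3LYP-D3(BJ)/def2-SVP in the gas phase. The third has a reaction energy of -29.4 kcal/mol in electronic energy between the separate, relaxed molecules of the two sides at ωB97X-D/def2-SVP//B3LYP-D3(BJ)/def2-SVP in the gas phase.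

Last come the shifts in the barrier against the geometry's own level, in the same order as before.

Going from B3LYP-D3(BJ)/def2-SVP to B3LYP/6-31G(d)//B3LYP-D3(BJ)/def2-SVP, in electronic energy in the gas phase, moves the barrier, counted from the reactant at its lowest located minimum, by 0.5 kcal/mol, which counts as about the same. For the second single point, going from B3LYP-D3(BJ)/def2-SVP to M06-2X/6-311+G(d,p)//B3LYP-D3(BJ)/def2-SVP, in electronic energy in the gas phase, raises the barrier, counted from the reactant at its lowest located minimum, by 2.1 kcal/mol. And for the third, going from B3LYP-D3(BJ)/def2-SVP to ωB97X-D/def2-SVP//B3LYP-D3(BJ)/def2-SVP, in electronic energy in the gas phase, raises the barrier, counted from the reactant at its lowest located minimum, by 4.8 kcal/mol.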